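Start at the reactant end of the path, before any bond has started to change, with two molecules and nothing yet joined between them: `FC(F)(F)C(F)(F)[CH:6]=[CH2:7].C[C:3](=[O:5])[O:1][OH:4]>>FC(F)(F)C(F)(F)[C@@H:6]1[CH2:7][O:4]1.C[C:3]([OH:5])=[O:1]`. The step drawn here, read from left to right, is an epoxidation of an alkene by a peracid (the Prilezhaev reaction).

Take the alkene. C6 and C7 share the double bond. C7 is a methylene end with two hydrogens and no other group on it, while C6 has one hydrogen and a pentafluoroethyl group. The carbon of that group attached to C6 carries two fluorines, and the next one out is a trifluoromethyl group. No fluorine stands on C6 or C7 themselves: the fluorines begin one atom away from C6.

The other molecule is peroxyacetic acid. C3 carries a methyl group, a double bond to O5 and a single bond to O1. O1 is joined to O4, and O4 carries H4. Worth writing out as a chain for later: H4, O4, O1, C3, O5.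

Now the bookkeeping. O4 is the atom that crosses over to the alkene. It picks up two new partners, so C7-O4 forms and C6-O4 forms. It also gives up the two bonds it starts with: O4-O1 breaks and O4-H4 breaks. H4 stays within the system and goes to the far end of the chain, where the new bond H4-O5 forms. That makes three bonds forming and two breaking, all in the same step.

Three further bonds change order. C7-C6 drops to a single bond, C3-O5 drops to a single bond, and O1-C3 rises to a double bond. So the two oxygens on C3 swap roles: O5 starts as the carbonyl oxygen and ends as the hydroxyl oxygen, and O1 starts as a peroxide oxygen and ends as the carbonyl oxygen.

On the product side, the alkene has become an epoxide, a three-membered ring of two carbons and one oxygen. Its atoms are C6, C7 and O4. The pentafluoroethyl group stays on C6, which is now a stereocentre, drawn in one configuration. The peracid has become acetic acid, with the methyl group still on C3. No bond inside the pentafluoroethyl group or the methyl group changes.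

How far a bond has come means the share that it has made of its change in Wiberg bond order between the path's two ends; energies are electronic, at B3LYP-D3(BJ)/def2-SVP, in the gas phase, counted from the complex of the two partners. 24.9 kcal/mol is the barrier, -54.0 kcal/mol the reaction energy. The saddle point has C7-O4 at 1.95 Å (bond order 0.39), C6-O4 at 2.03 Å (bond order 0.34), H4-O5 at 1.50 Å (bond order 0.22), O4-H4 at 1.04 Å (bond order 0.64) and O4-O1 at 1.86 Å (bond order 0.50). 34%: so far, on the mean, the several forming and breaking bonds have come at the saddle point; over 120 steps of the class, computed alike, the median is 28%, and the middle eight tenths run from 23% to 32%: this step lies over the upper end of that span. These steps split at their median reaction energy, -52.6 kcal/mol: the more downhill half has its saddle points at a median of 27%, the other half at 29%: in this class the bonds have come less far at the saddle points of the more downhill steps; this step is of the more downhill half. Beside two other classes computed alike, from the most downhill on, each with its median reaction energy and the median of how far the bonds have come at its saddle points: this step's class, 120 steps: -52.6 kcal/mol, 28%; a 4 pi electrocyclic ring closure of a pentadienyl cation, 43 steps: -19.5 kcal/mol, 29%; a loss of dihydrogen from a five-membered ring (a 1,4-elimination across the ring), 128 steps: +10.1 kcal/mol, 47%. In this step's class the bonds have come within 5 points of the class's median in eight of ten or more of the steps: so much to allow for on a next step of the class; less far the more downhill that next step is.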